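In `COC(=O)C[C:2]#[N+:8][S-:4].c1cncc([C:5]#[CH:7])c1>>COC(=O)C[c:2]1[n:8][s:4][cH:7][c:5]1-c1cccnc1`, a methylene group bearing a methyl ester sits on C2 of one molecule, and a pyridine ring sits on C5 of the other. As drawn, from left to right, this step is a 1,3-dipolar cycloaddition of a nitrile sulfide to an alkyne. The nitrile sulfide `COC(=O)C[C:2]#[N+:8][S-:4]` is an open chain of three reacting atoms, C2, N8 and S4, with C2 and N8 joined by a triple bond. As drawn, N8 carries a formal positive charge and S4 a formal negative charge, and S4 is terminal, with no other substituent. The ester group stands one carbon away from C2, with the methylene carbon between them; that methylene carbon is not a reacting atom. The alkyne `[CH:7]#[C:5]c1cccnc1` has a terminal triple bond, C5-C7. C7 bears only hydrogen, while C5 is bonded directly to a ring carbon of the pyridine, and that ring carbon is separated from the ring nitrogen by one further carbon. C2 meets C5, the carbon with the pyridine ring, and S4 meets C7, the carbon with the hydrogen. C2-C5 and S4-C7 are the two new bonds. C2-N8 and C5-C7 each go from triple to double in a Kekulé drawing of the product. The product `COC(=O)C[c:2]1[n:8][s:4][cH:7][c:5]1-c1cccnc1` has a new five-membered ring of C2, N8, S4, C7 and C5, an isothiazole, in which the formal charges are gone. In it, C2 keeps the methylene and ester, C5 the pyridine ring and C7 its hydrogen, and S4 is bonded to both N8 and C7. Electronic energies in the gas phase, barriers from the complex of the two partners; both levels on geometries from B3LYP-D3(BJ)/def2-SVP. Counted from the separated molecules this step's barrier at B3LYP-D3(BJ)/def2-SVP is 1.5 kcal/mol: the two first bind to a complex 11.8 kcal/mol below them, and it is from that complex that the climb to the saddle point starts; so the barriers here count from it. One caution: in a basis of this size each partner borrows the other's basis functions once the two are close, which lowers the complex and the transition state by a few kcal/mol against the separated molecules (basis-set superposition). +2.2 kcal/mol: by so much this step's barrier moves from B3LYP-D3(BJ)/def2-SVP, 13.3 kcal/mol, to ωB97M-V/def2-TZVP, 15.5 kcal/mol. In its class, 363 steps computed alike, the same change comes to +2.1 kcal/mol in the median and to between +0.8 kcal/mol and +3.1 kcal/mol in eight of ten: this step lies inside that span. What to allow for on a next step of this class computed alike: 1.3 kcal/mol around the barrier at B3LYP-D3(BJ)/def2-SVP with the class's median added, as in eight of ten or more of these steps. For this step too the sum came within the allowance: 15.4 kcal/mol, 0.1 kcal/mol from its barrier at ωB97M-V/def2-TZVP; with nothing added the two barriers lie 2.2 kcal/mol apart; this step is itself among the 363 steps counted.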